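In `CC[C:1]#[N+:6][CH2-:7].C[C:8](C)=[N:9]CC#N>>CC[C:1]1=[N:6][CH2:7][N:9](CC#N)[C:8]1(C)C`, the bonds to be made are C1-C8 and C7-N9. C1-N6 drops from a triple to a double bond, C8-N9 drops to a single bond, and no bond breaks in the drawing. The step drawn here, read from left to right, is a 1,3-dipolar cycloaddition of a nitrile ylide to an imine. Partner A is `[CH2-:7][N+:6]#[C:1]CC`, which bears C1, N6 and C7, and partner B is `C[C:8](C)=[N:9]CC#N`, which bears C8 and N9.

C1 carries an ethyl group, N6 bears the positive formal charge, and C7 is a methylene end with the negative formal charge. C8 carries two methyl groups, and N9 carries a cyanomethyl group. The product holds a five-membered ring. C1 and C7 have to reach C8 and N9. Does that happen along one stretch of path, or does something stop in between?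

The path has a single stage, and the saddle point has a single imaginary frequency of 284i cm-1.

How long are the forming bonds at that point? The optimised structure has 2.18 Å for C1-C8 and 2.52 Å for C7-N9 at the transition state. The minimum at the end of the path has C1-C8 at 1.54 Å at the product end of the path and C7-N9 at 1.46 Å.

How far has each bond come? The bond orders are of Wiberg's kind, in the IAO basis and the charges are IAO charges, at B3LYP-D3(BJ)/def2-SVP. The saddle point has C1-C8 with a bond order of 0.33 at the transition state and C7-N9 with a bond order of 0.20. In the calculation, C1-C8 has made 34% of its change in bond order, and C7-N9 has made 20% of its change in bond order. What of C8-N9 and C7-N6? Here the structure has C8-N9 with a bond order of 1.56 and C7-N6 with a bond order of 1.53.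

Where between the two ends does this point lie? On average the two forming bonds stand at 27% of their change in bond order, and this is an early transition state.

Which partner gives electrons? Partner A has given up 0.23 e of charge at the transition state, and partner B has taken up 0.23 e of charge at the transition state.

What does it cost to bend each partner into shape, and what comes back? Energies are given in electronic energy with zero-point energy at ωB97M-V/def2-TZVP//B3LYP-D3(BJ)/def2-SVP in the gas phase and a barrier is counted from the complex of the two partners, unless something else is named. For the bending, the electronic distortion energy of partner A at B3LYP-D3(BJ)/def2-SVP in the gas phase, 10.8 kcal/mol, is larger than that of partner B, 8.9 kcal/mol. Against this stands an electronic interaction energy of -19.6 kcal/mol between the two distorted partners at the transition state at B3LYP-D3(BJ)/def2-SVP in the gas phase.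

How high is the pass, and where does the step end? The calculation gives a barrier of 12.0 kcal/mol in electronic energy with zero-point energy above the complex of the two partners at ωB97M-V/def2-TZVP//B3LYP-D3(BJ)/def2-SVP in the gas phase. The computed step ends with a reaction energy of -54.6 kcal/mol in electronic energy with zero-point energy between the minima at the two ends of the path at ωB97M-V/def2-TZVP//B3LYP-D3(BJ)/def2-SVP in the gas phase.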